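`N[C:7]1=[C:3](N)[CH:8](O)[C:5]1=O`

Which of the bonds C8-C5, C8-C3, C3-C7 and C5-C7 have to be made or broken here? Look at the reaction as drawn: `N[C:7]1=[C:3](N)[CH:8](O)[C:5]1=O>>N[C:7](=[C:5]=O)/[C:3](N)=[CH:8]/O`. The bonds that change in this step: a carbon-carbon bond breaks, two carbon-carbon single bonds become double bonds and a carbon-carbon double bond becomes a single bond; the members of its class, steps that start from one molecule, drawn from a public data set and recomputed here, share this pattern. The sorting looks at the changing bonds and at which of them share an atom, at nothing beyond in the molecule; the members hold up to 10 non-hydrogen atoms.

What do you have on the left? You have a four-membered carbon ring, running from C7 to C3, on to C8, on to C5 and back to C7. C7 and C3 share the double bond of the ring, and each of them bears an amino group. C8 bears a hydroxyl group and one hydrogen. C5 is a ketone carbon, doubly bonded to its oxygen. Where does the ring open? It opens at C8-C5: that bond breaks. What becomes of the double bond in the ring? C3-C7 drops to a single bond, while C8-C3 rises to a double bond and C5-C7 rises to a double bond. At the saddle point the reacting atoms C3, C5, C7 and C8 form a ring of four atoms. And what do you find on the right? You find an open chain: C5 now bears one double bond to C7 and one to its oxygen, a ketene end, and C8, doubly bonded to C3, bears its hydroxyl group trans to C7 as drawn.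

One level throughout, B3LYP-D3(BJ)/def2-SVP, gas phase, geometries and harmonic frequencies included; in this class one molecule passes through the saddle point; each barrier is taken from the minimum at the reactant end of the path. At absolute zero the vibrations still hold energy, the zero-point energy; its change up to the saddle point corrects the electronic barrier. For this step the calculation gives 23.1 kcal/mol in electronic energy and 21.8 kcal/mol with zero-point energy: its correction is -1.3 kcal/mol. Four in five of 35 counted steps of the class show a correction from -2.1 kcal/mol to -1.2 kcal/mol, median -1.6 kcal/mol; this step's correction lies inside that range. On a further step of the class take 1.6 kcal/mol off the electronic barrier and keep a margin of 0.5 kcal/mol: that held in at least four of five counted steps. Here: 21.5 kcal/mol with the median correction, 21.8 kcal/mol by the calculation: 0.3 kcal/mol apart, inside the margin.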